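Two bonds have to be made in `CC(=O)/[CH:3]=[N+:2](/C)[O-:5].C/[CH:7]=[CH:1]/CO>>CC(=O)[C@H:3]1[N:2](C)[O:5][C@@H:7](C)[C@@H:1]1CO`: C3-C1 and O5-C7. C3-N2 drops to a single bond. C1-C7 drops to a single bond as well. The step drawn here, read from left to right, is a 1,3-dipolar cycloaddition of a nitrone to an alkene. In the product, C3, N2, O5, C7 and C1 make up a five-membered ring, with the acetyl group on C3, a methyl group on N2, a methyl group on C7 and the hydroxymethyl group on C1.

We optimise the saddle point and the minima on both sides at B3LYP-D3(BJ)/def2-SVP, and every other level we meet today is a single point on those structures. The saddle point is exo, with the acetyl carbonyl group s-trans to the reacting C3-N2 double bond, and its reacting atoms form a ring of five atoms. Two questions go on the board. How high does the saddle point stand above the separated molecules, and what does the reaction energy come to? And how far do those two numbers differ from one level to the next?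

Here the level is B3LYP-D3(BJ)/def2-SVP in the gas phase, energies are told in electronic energy and a barrier is measured from the separated molecules, save where something else is named. Our starting point is a 6.6 kcal/mol barrier in electronic energy above the separated molecules at B3LYP-D3(BJ)/def2-SVP in the gas phase. Beside it we write a reaction energy that comes to -31.9 kcal/mol in electronic energy between the separate, relaxed molecules of the two sides at B3LYP-D3(BJ)/def2-SVP in the gas phase.

We begin the single points with the two levels that share one basis set. What barrier do we write down for the first of them? The calculation gives a 10.8 kcal/mol barrier in electronic energy above the separated molecules at M06-2X/6-311+G(d,p)//B3LYP-D3(BJ)/def2-SVP in the gas phase. And the reaction energy? For that we have a reaction energy that comes to -36.9 kcal/mol in electronic energy between the separate, relaxed molecules of the two sides at M06-2X/6-311+G(d,p)//B3LYP-D3(BJ)/def2-SVP in the gas phase. As for the shift, going from B3LYP-D3(BJ)/def2-SVP to M06-2X/6-311+G(d,p)//B3LYP-D3(BJ)/def2-SVP, in electronic energy in the gas phase, raises the barrier, counted from the separated molecules, by 4.2 kcal/mol.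

The next level keeps that basis set. Here we write down a 12.5 kcal/mol barrier in electronic energy above the separated molecules at ωB97X-D/6-311+G(d,p)//B3LYP-D3(BJ)/def2-SVP in the gas phase. Next to it on the board goes a reaction energy that comes to -34.5 kcal/mol in electronic energy between the separate, relaxed molecules of the two sides at ωB97X-D/6-311+G(d,p)//B3LYP-D3(BJ)/def2-SVP in the gas phase. The arrow we draw for this level carries the shift: going from B3LYP-D3(BJ)/def2-SVP to ωB97X-D/6-311+G(d,p)//B3LYP-D3(BJ)/def2-SVP, in electronic energy in the gas phase, raises the barrier, counted from the separated molecules, by 5.9 kcal/mol.

Now we turn to the other basis set on the board, again with two levels. The saddle point now carries an 11.9 kcal/mol barrier in electronic energy above the separated molecules at ωB97M-V/def2-TZVP//B3LYP-D3(BJ)/def2-SVP in the gas phase. The minima on the two sides carry a reaction energy that comes to -37.1 kcal/mol in electronic energy between the separate, relaxed molecules of the two sides at ωB97M-V/def2-TZVP//B3LYP-D3(BJ)/def2-SVP in the gas phase. We note the shift beside them: going from B3LYP-D3(BJ)/def2-SVP to ωB97M-V/def2-TZVP//B3LYP-D3(BJ)/def2-SVP, in electronic energy in the gas phase, raises the barrier, counted from the separated molecules, by 5.3 kcal/mol.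

One level remains, on that same basis set. Its entry for the saddle point is a 10.8 kcal/mol barrier in electronic energy above the separated molecules at PBE0-D3(BJ)/def2-TZVP//B3LYP-D3(BJ)/def2-SVP in the gas phase. For the two sides it has a reaction energy that comes to -33.4 kcal/mol in electronic energy between the separate, relaxed molecules of the two sides at PBE0-D3(BJ)/def2-TZVP//B3LYP-D3(BJ)/def2-SVP in the gas phase. We close the column with its shift: going from B3LYP-D3(BJ)/def2-SVP to PBE0-D3(BJ)/def2-TZVP//B3LYP-D3(BJ)/def2-SVP, in electronic energy in the gas phase, raises the barrier, counted from the separated molecules, by 4.2 kcal/mol.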